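What does this step cost? I write it down before I think about anything else. `c1ccc([C@H]([OH:4])C)n1N(c1ccncc1)C.c1(N2CCCC2)cc[n+:3]([C:7](=O)C(C)C)cc1.[O-:5]C(C)=O>>C[C@@H]([O:4][C:7](C(C)C)=O)c1n(N(C)c2ccncc2)ccc1.C(C)([OH:5])=O.c1cc(N2CCCC2)cc[n:3]1`

The drawing shows an acyl transfer from an acyl pyridinium ion to an alcohol, with a carboxylate taking the proton.

I read the labels one at a time. O4 carries H4 in the substrate. O4 stands on a carbon that also bears a methyl group and a hydrogen. That carbon is bonded to a five-membered ring with one nitrogen. The ring nitrogen carries a second nitrogen, which bears a methyl group and a pyridine ring.

Now the other partner. C7 is the carbonyl carbon of the isobutyryl pyrrolidinopyridinium. C7 is bonded to N3, and it also bears a carbon with two methyl groups. N3 is the positively charged ring nitrogen. That ring has six members. Its carbon opposite the nitrogen bears a pyrrolidine ring. The acetate brings O5, the oxygen with the formal negative charge.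

I commit to the bond list. O4-C7 forms. H4-O5 forms. C7-N3 breaks. O4-H4 breaks. On the product side I draw an ester of the substrate, acetic acid, and a neutral pyridine bearing the pyrrolidine ring.

Three questions stay open for me. How close is O4 to C7 at the saddle? How far is C7 from N3 there? Where does H4 stand between O4 and O5?

I set the pictures side by side. On the reactant side the calculation finds C7-N3 at 1.48 Å at the reactant end and O4-H4 at 0.99 Å at the start of the path. On the product side I find O4-C7 of length 1.36 Å at the product end of the path and H4-O5 at 0.98 Å at the path's product end. Now the saddle point goes between them. The computed structure has lengths of 1.87 Å for O4-C7 and 1.26 Å for H4-O5 and 1.56 Å for C7-N3 and 1.16 Å for O4-H4 in the transition structure.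

Distances are one measure. I want a second one. How much bonding does each bond carry at the saddle point? For this measure, bond orders are of Wiberg's kind, computed with GFN2-xTB. On the forming side I read O4-C7 with a bond order of 0.38 at the saddle point and H4-O5 with a bond order of 0.37. On the breaking side I read C7-N3 with a bond order of 0.77 and O4-H4 with a bond order of 0.46.

Now I return to my opening question. Energy comes next, and I fix the setting: gas-phase electronic energy, with barriers counted from the path's first minimum. Behind geometries and energies stands the neural network potential OrbMol v2. The potential imitates ωB97M-V/def2-TZVPD. A small network taught on like steps at the potential's target DFT level corrected the electronic energies. The step costs a 10.8 kcal/mol barrier. One thing remains for me to ask. Where does the step finish? The calculation closes it with a -18.2 kcal/mol reaction energy, from one end of the path to the other, where the products remain together as one complex. A single conformer and arrangement of the partners was followed, and a lower one may exist. Zero-point energy is left out of the electronic energies, while a hydrogen moves in this step. At the end of this path the pyridine has left the carbon; a shallow tetrahedral adduct on the way is not ruled out at the reference level.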